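The drawn structures set a substrate with two fused six-membered rings beside the phthalimide oxyl: `Oc1c(C#N)c2CC[C@H](CC)[CH2:4][c:6]2c(n1)C.c12c(cccc1)C(=O)[N:8](C2=O)[O:7]>>c12c(C#N)c(nc(C)[c:6]2[CH:4][C@H](CC1)CC)O.[OH:7][N:8]1C(c2c(cccc2)C1=O)=O`. One ring of the substrate is aromatic and holds a ring nitrogen, a cyano group, a hydroxyl group and a methyl group; the other is carbocyclic and bears an ethyl group. C4 is a ring methylene carbon of the carbocycle, bonded to the aromatic carbon C6 and to the carbon that bears the ethyl group. In the phthalimide oxyl, the radical oxygen O7 is bonded to the imide nitrogen N8, which lies between two carbonyl groups. The C4-H4 bond breaks and the H4-O7 bond forms, which gives a radical centre at C4 and a hydrogen on O7. Read left to right, the step is a hydrogen atom transfer to the phthalimide N-oxyl radical.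

The forecaster had the structures, the bonds that change, the method and what was asked, but no number. The forecaster reasoned that the radical forming at C4 would be benzylic in character. It judged that the new oxygen-hydrogen bond of the hydroxy imide would be about as strong as the benzylic carbon-hydrogen bond or slightly stronger. The step should then lie close to thermoneutral, with a nearly central transition state. The forecaster argued that the carbon-hydrogen distance there would exceed the oxygen-hydrogen distance somewhat, because the oxygen-hydrogen bond would be intrinsically shorter. It then guessed a value for C4-H4 and a value for H4-O7. For the barrier, the forecaster expected an electronic rise as the basis. It expected the loss of zero-point energy in the stretching mode to reduce that rise, and it expected a tighter transition state to add to the free energy. The forecaster concluded with a single guessed barrier.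

The source of both geometries and energies is the neural network potential OrbMol v2. The potential mimics ωB97M-V with def2-TZVPD. The electronic energies were corrected by a small network trained on related steps at the potential's target DFT level. Counting starts at the partners' complex, in gas-phase free energy (1 atm, 298 K, Grimme's treatment of low modes).

The carbon side comes next. The computation gives C4-H4 measuring 1.09 Å at the start of the path, and the computed saddle point shows C4-H4 measuring 1.30 Å at the transition state. The guess of 1.29 Å for C4-H4 ended up 0.01 Å too short. The oxygen side carries H4-O7 of length 0.97 Å at the path's product end and H4-O7 at 1.26 Å in the transition state. The forecast of 1.22 Å for H4-O7 was 0.04 Å too short.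

The ring bond at the radical centre appears as C6-C4 at 1.51 Å in the path's first minimum, C6-C4 at 1.46 Å in the transition structure and C6-C4 at 1.41 Å in the path's last minimum. The nitrogen-oxygen bond of the imide shows N8-O7 of length 1.25 Å at the reactant end of the path, N8-O7 at 1.32 Å in the transition state and N8-O7 at 1.36 Å at the end of the path.

With these lengths set out, the energies remain. The step carries a reaction energy that comes to 4.9 kcal/mol between the path's two minima, the products staying together as one complex. At this level and between these minima, the step lies further uphill than the forecaster's guess of close to thermoneutral. Reaching the transition state costs an 18.0 kcal/mol barrier, and the blind forecast of 12.0 kcal/mol for the barrier came out 6.0 kcal/mol too low. One arrangement and conformer of the partners was followed, and a lower one may exist. Thermal terms stem from the potential without the correction.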